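What happens to the barrier for difluorocarbene adding to this alkyne when the aryl ring is swapped for another?

Let us start with the drawing, before any energy: `[F:4][C:1][F:8].CC(C)(c1cc(F)cc(F)c1)[C:3]#[CH:2]>>CC(C)(c1cc(F)cc(F)c1)[C:3]1=[CH:2][C@:1]1([F:4])[F:8]`. The carbene `[F:4][C:1][F:8]` has its reacting carbon, C1, carrying F4 and F8 and nothing else. In the alkyne, C2 is the terminal carbon and bears a hydrogen. C3 bears a quaternary carbon, which holds two methyl groups and the aryl ring. As drawn, the bonds C1-C2 and C1-C3 form, and C2-C3 goes from a triple bond on one side to a double bond on the other. So a ring closes and takes in all three reacting carbons.

That was the 3,5-difluorophenyl member. The other partner is `C#CC(C)(C)c1ccccc1OC`, the 2-methoxyphenyl member, and everything else stays the same. The ring that differs is attached to the quaternary carbon, so the change sits further off and touches neither a reacting atom nor a neighbour of one.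

From the structures alone, the forecaster reasoned that the ring could not conjugate with the triple bond. The forecaster expected any influence to pass inductively through the quaternary carbon and to be damped there. An electrophilic carbene should meet a lower barrier at an alkyne richer in electrons. The 2-methoxyphenyl ring would release electrons, and its oxygen might offer a weak contact to the carbene carbon. The 3,5-difluorophenyl ring would withdraw electrons and would offer no such contact. The forecaster concluded that the two barriers would come out about the same, with any lean toward the 2-methoxyphenyl member.

To put energies on this, unless something else is named, an energy here is an electronic energy at ωB97M-V/def2-TZVP on geometries from B3LYP-D3(BJ)/def2-SVP in the gas phase, and a barrier is counted from the separated molecules. For the two barriers, the blind forecast that the two barriers would come out about the same does not hold: the barrier in electronic energy above the separated molecules at ωB97M-V/def2-TZVP//B3LYP-D3(BJ)/def2-SVP in the gas phase for the 2-methoxyphenyl member, 10.8 kcal/mol, is lower than that for the 3,5-difluorophenyl member, 12.3 kcal/mol. The blind forecast of 0.7 kcal/mol for the gap between the two barriers in electronic energy above the separated molecules at ωB97M-V/def2-TZVP//B3LYP-D3(BJ)/def2-SVP in the gas phase came out 0.8 kcal/mol too small. Going from one member to the other, the barrier in electronic energy above the separated molecules at ωB97M-V/def2-TZVP//B3LYP-D3(BJ)/def2-SVP in the gas phase of the 3,5-difluorophenyl member lies 1.5 kcal/mol above that of the 2-methoxyphenyl member.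

Now look inside each transition state, at the two bonds C1-C2 and C1-C3. By bond order is meant the Wiberg bond order in the IAO basis, at B3LYP-D3(BJ)/def2-SVP. Side by side, the two members are about the same in the mean share of their change in bond order that the two forming bonds have made, the share of its change in bond order that C1-C2 has made, the share of its change in bond order that C1-C3 has made and the synchronicity, all at the transition state. As for the place of the saddle point on the path, the transition state is early in both members.

Next, the end of the step, where the ring stands closed in each member: the reaction energy in electronic energy between the separate, relaxed molecules of the two sides at ωB97M-V/def2-TZVP//B3LYP-D3(BJ)/def2-SVP in the gas phase for the 3,5-difluorophenyl member, -50.8 kcal/mol, is higher than that for the 2-methoxyphenyl member, -52.7 kcal/mol.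

One further pair of barriers comes from the method that supplied the geometries: the barrier in electronic energy above the separated molecules at B3LYP-D3(BJ)/def2-SVP in the gas phase for the 3,5-difluorophenyl member, 5.8 kcal/mol, is higher than that for the 2-methoxyphenyl member, 4.0 kcal/mol.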